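`C[OH:2].[H]/N=[CH:5]\[CH:9]=N\[H]`

H2-C5, O2-C9, O2-H2 and C5-C9 are the bonds to deal with in `C[OH:2].[H]/N=[CH:5]\[CH:9]=N\[H]>>[H]/N=[CH:9]/[O:2]C.N=[CH2:5]`. A carbon-hydrogen bond forms, a carbon-oxygen bond forms, a carbon-carbon bond breaks and a hydrogen-oxygen bond breaks: this pattern the step shares with the other members of its class, steps that start from two molecules, all from a public data set, all recomputed alike. Of a structure only the changing bonds, and which of them have an atom in common, decide on membership; 10 non-hydrogen atoms is the largest member's size.

Reading the partners: methanol has O2 carrying a methyl group and H2. The other molecule is a diimine with a two-carbon backbone: C5 and C9 are joined by a single bond, each bears one hydrogen and a double bond to its own nitrogen, and each nitrogen bears one hydrogen. By connectivity its two halves are the same, but the imine at C5 is drawn Z and the one at C9 is drawn E. Neither molecule has a ring or a formal charge. Now the changes. O2-H2 breaks, and H2 lands on C5, where H2-C5 forms. C5-C9 breaks, cutting the diimine into two one-carbon fragments. O2-C9 forms on the fragment holding C9. At the saddle point O2, H2, C5 and C9 make a ring of four atoms. New in the products: C9 bears the methoxy oxygen O2, giving a methyl imidate, and C5 bears the former H2 as its second hydrogen, giving methanimine.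

Counted from the separated molecules: electronic energies, gas phase, geometries from B3LYP-D3(BJ)/def2-SVP throughout. -4.1 kcal/mol: by so much this step's barrier moves from B3LYP/def2-SVP, 76.2 kcal/mol, to B3LYP-D3(BJ)/def2-SVP, 72.1 kcal/mol. Of its class 69 steps are computed alike: for them that move has a median of -4.2 kcal/mol, and eight of ten lie between -5.2 kcal/mol and -3.4 kcal/mol: this step lies inside that span. Take the barrier at B3LYP/def2-SVP of a next step computed alike and add the median of its class; the barrier at B3LYP-D3(BJ)/def2-SVP should lie within 1.0 kcal/mol of that: it held in eight of ten or more of these steps. With nothing added this step's barriers at B3LYP/def2-SVP and at B3LYP-D3(BJ)/def2-SVP lie 4.1 kcal/mol apart; the sum with the median, 72.0 kcal/mol, is 0.1 kcal/mol off, within the allowance. The 69 steps counted include this step.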